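The structures of `[CH:3]#[N+:1][CH2-:4].COc1cccc(C[C:8]#[CH:7])c1>>COc1cccc(C[C:8]2=[CH:7][CH2:4][N:1]=[CH:3]2)c1` place one hydrogen on C3, which is triply bonded to N1, and two hydrogens on C4, which is singly bonded to N1. N1 carries the formal positive charge and C4 the formal negative one. In the other partner, C7 is the terminal alkyne carbon and bears a hydrogen, while C8 bears a methylene group that links the alkyne to a benzene ring with a methoxy group in the meta position. The step drawn here, read from left to right, is a 1,3-dipolar cycloaddition of a nitrile ylide to an alkyne. Two bonds form, C3-C8 and C4-C7. The bonds C8-C7 and N1-C3, drawn triple on the left, are drawn double on the right. The product holds a five-membered ring with one nitrogen.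

How high is the climb to the saddle point of this step? And when a single figure is quoted as its barrier, which kind of energy does that figure stand for, and what happens to it as one kind gives way to the next?

As a starting convention, here the level is ωB97M-V/def2-TZVP//B3LYP-D3(BJ)/def2-SVP in the gas phase, energies are told in electronic energy and a barrier is measured from the separated molecules, save where something else is named. On this footing the saddle point of the step has a barrier of 8.0 kcal/mol in electronic energy above the separated molecules at ωB97M-V/def2-TZVP//B3LYP-D3(BJ)/def2-SVP in the gas phase. This bare figure is the point of departure for what comes next.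

Zero-point energy is the vibrational energy that a molecule keeps even in its lowest vibrational state. Once that term enters, the calculation finds a barrier of 9.1 kcal/mol in electronic energy with zero-point energy above the separated molecules at ωB97M-V/def2-TZVP//B3LYP-D3(BJ)/def2-SVP in the gas phase. Going from electronic energy to electronic energy with zero-point energy at B3LYP-D3(BJ)/def2-SVP in the gas phase raises the barrier, counted from the separated molecules, by 1.1 kcal/mol.

Enthalpy is the next kind of energy, and here the step has a barrier of 8.6 kcal/mol in enthalpy above the separated molecules at ωB97M-V/def2-TZVP//B3LYP-D3(BJ)/def2-SVP in the gas phase. Going from electronic energy to enthalpy at B3LYP-D3(BJ)/def2-SVP in the gas phase moves the barrier, counted from the separated molecules, by 0.6 kcal/mol: the two values count as about the same.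

Free energy follows, with a barrier of 20.7 kcal/mol in free energy (harmonic, 1 atm) above the separated molecules at ωB97M-V/def2-TZVP//B3LYP-D3(BJ)/def2-SVP in the gas phase for the same saddle point. Going from electronic energy to free energy (harmonic, 1 atm) at B3LYP-D3(BJ)/def2-SVP in the gas phase raises the barrier, counted from the separated molecules, by 12.7 kcal/mol.

How do the low modes enter? With their treatment changed, the calculation arrives at a barrier of 21.4 kcal/mol in free energy (low modes after Grimme, 1 atm) above the separated molecules at ωB97M-V/def2-TZVP//B3LYP-D3(BJ)/def2-SVP in the gas phase. Going from electronic energy to free energy (low modes after Grimme, 1 atm) at B3LYP-D3(BJ)/def2-SVP in the gas phase raises the barrier, counted from the separated molecules, by 13.4 kcal/mol.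

The standard state remains to be changed. For the harmonic treatment, the saddle point then has a barrier of 18.8 kcal/mol in free energy (harmonic, 1 M) above the separated molecules at ωB97M-V/def2-TZVP//B3LYP-D3(BJ)/def2-SVP in the gas phase. For the treatment of the low modes, the same change of standard state gives a barrier of 19.5 kcal/mol in free energy (low modes after Grimme, 1 M) above the separated molecules at ωB97M-V/def2-TZVP//B3LYP-D3(BJ)/def2-SVP in the gas phase.

Where does the step lead? The step has a -90.1 kcal/mol reaction energy in electronic energy between the minima at the two ends of the path at ωB97M-V/def2-TZVP//B3LYP-D3(BJ)/def2-SVP in the gas phase. The calculation also reports a -85.9 kcal/mol reaction energy in electronic energy between the minima at the two ends of the path at B3LYP-D3(BJ)/def2-SVP in the gas phase.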